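Let us begin with what the forecaster could see and what it could not. In front of it stood the structures and the bonds to be made. Hidden from it stood every number of the calculation: every energy, every length, every charge. Here is the drawing, so that you start from the same place: `Fc1ccc([C:1]#[N+:9][CH2-:8])cc1.C/[CH:4]=[CH:7]\C=O>>C[C@@H:4]1[CH2:8][N:9]=[C:1](c2ccc(F)cc2)[C@@H:7]1C=O`.

The step drawn here, read from left to right, is a 1,3-dipolar cycloaddition of a nitrile ylide to an alkene.

Partner A is `[CH2-:8][N+:9]#[C:1]c1ccc(F)cc1`, which bears C1, C8 and N9, and partner B is `C/[CH:4]=[CH:7]\C=O`, which bears C4 and C7.

You can read the rest straight off the drawing. In partner A, C1 carries the fluorophenyl ring and is bonded to N9, N9 carries the formal positive charge, and C8 is the methylene end with the formal negative charge. In partner B, C7 carries the aldehyde group and C4 carries the methyl group, and the two are joined by a double bond. Which bonds must change? C1-C7 forms, C8-C4 forms, C1-N9 drops to a double bond, and C7-C4 drops to a single bond. The product as drawn holds a five-membered ring with a carbon-nitrogen double bond in it.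

Now put yourself in the forecaster's place. What would you make of these two molecules with nothing but the drawing?

The forecaster reasoned that the aldehyde group would leave the double bond of partner B short of electrons. It reasoned that C4 would be the electrophilic site and that negative charge would gather at C7. In the forecaster's view partner A should act as the nucleophile and partner B as the electrophile. The forecaster expected the main orbital interaction to run from the filled orbital of partner A at C8 into the empty orbital of partner B at C4. C8-C4 should therefore be the shorter forming bond at the transition state, with C1-C7 staying clearly longer. The forecaster thought that the s-trans shape should keep the carbonyl oxygen away from partner A. It reasoned that a reactive dipole meeting an activated alkene should face an easy climb from the complex of the two partners. The forecaster concluded that an easy climb and two long forming bonds should mean an early transition state.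

Now turn to the calculation. What kind of path does it find? The path runs in one stage, and the saddle point on it has a single imaginary frequency of 271i cm-1.

How long are the forming bonds at that point? Take the methylene end of partner A: the optimised structure has C8-C4 at 2.39 Å at the transition state. The forecast of 2.20 Å for C8-C4 proved 0.19 Å too short. The other forming bond comes next, with C1-C7 at 2.57 Å. The forecast of 2.55 Å for C1-C7 proved 0.02 Å too short, which counts as a hit. For scale, the finished ring has C8-C4 at 1.55 Å at the product end of the path and C1-C7 at 1.54 Å.

How is the motion across the saddle point shared out? Of the stretching of the two forming bonds in the imaginary mode, C8-C4 makes up 84%.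

Before we go from lengths to bonding, a word on terms: charges are IAO charges and bond orders are Wiberg bond orders in the IAO basis, at B3LYP-D3(BJ)/def2-SVP. The new bonds stand at a bond order of 0.27 for C8-C4 at the transition state and a bond order of 0.15 for C1-C7. Two bonds already present in the partners come to a bond order of 1.58 for C7-C4 and a bond order of 1.41 for C8-N9.

How far has the change gone by this point? C8-C4 has made 26% of its change in bond order, and C1-C7 has made 15% of its change in bond order. The two forming bonds have made 21% of their change in bond order on average, with a synchronicity of 0.73 at the transition state. That brings you to the look of the transition state: the blind forecast that the transition state would be early holds: the transition state is early.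

What about charge? Partner A has given up 0.19 e of charge at the transition state, and partner B has taken up 0.19 e of charge at the transition state. And how do the frontier orbitals of the partners compare? The gap from the HOMO of partner B to the LUMO of partner A at B3LYP-D3(BJ)/def2-SVP, 5.3 eV, is larger than the gap from the HOMO of partner A to the LUMO of partner B at B3LYP-D3(BJ)/def2-SVP, 3.8 eV.

Energies come next, and they need their frame: unless something else is named, barriers are counted from the complex of the two partners and given in electronic energy, in the gas phase, at ωB97M-V/def2-TZVP//B3LYP-D3(BJ)/def2-SVP.

What does each partner pay to take on its shape at the saddle point? The electronic distortion energy of partner A at B3LYP-D3(BJ)/def2-SVP in the gas phase, 10.3 kcal/mol, is larger than that of partner B, 5.1 kcal/mol. Opposite that cost stands an electronic interaction energy of -18.5 kcal/mol between the two distorted partners at the transition state at B3LYP-D3(BJ)/def2-SVP in the gas phase. For the step as a whole, the calculation has a -69.5 kcal/mol reaction energy at ωB97M-V/def2-TZVP//B3LYP-D3(BJ)/def2-SVP in the gas phase, in electronic energy, between the minima at the two ends of the path.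

How high is the barrier itself? The barrier in electronic energy above the complex of the two partners in the gas phase, always with the saddle point and the minima on both sides as optimised at B3LYP-D3(BJ)/def2-SVP, comes to 4.3 kcal/mol at B3LYP-D3(BJ)/def2-SVP, 5.1 kcal/mol at M06-2X/6-31G(d), 6.2 kcal/mol at M06-2X/def2-TZVP, 3.2 kcal/mol at PBE0-D3(BJ)/def2-SVP and 6.1 kcal/mol at ωB97M-V/def2-TZVP. The blind forecast of 8.0 kcal/mol for the barrier in electronic energy above the complex of the two partners at ωB97M-V/def2-TZVP//B3LYP-D3(BJ)/def2-SVP in the gas phase proved 1.9 kcal/mol too high, which counts as a hit.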